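Which groups sit on the reacting atoms? The step as drawn is `CC[S@@:1]([CH2:6][CH3:3])=[N:4]C(=O)c1ccccc1Cl>>[CH2:3]=[CH2:6].CC[S:1][NH:4]C(=O)c1ccccc1Cl`. Sulfur S1 carries two ethyl groups and a double bond to N4, and N4 carries a benzoyl group whose ring bears a chlorine on the carbon next to the one holding the carbonyl group. In the ethyl group that reacts, the methylene carbon C6 is bonded to S1, and the methyl carbon C3 carries H3.

As drawn, from left to right, this step is a syn elimination of a sulfilimine over five centres, the nitrogen taking the beta hydrogen, giving an alkene and a sulfenamide.

Which molecules stand on each side? On the left stands one, the sulfilimine `CCS(CC)=NC(=O)c1ccccc1Cl`. On the right stand two: the alkene, ethene, `C=C`, and the sulfenamide `CCSNC(=O)c1ccccc1Cl`.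

Which bonds change? H3 passes from C3 to N4: H3-C3 breaks and H3-N4 forms. C6-S1 breaks as well, which parts the two carbons of that ethyl group from sulfur. C3-C6 rises to a double bond, and these two carbons make up the ethene.

What does the drawing show at sulfur and nitrogen on the right? The sulfur-nitrogen bond, drawn double on the left, is drawn single here. In the sulfenamide, S1 has two neighbours, N4 and a carbon of its ethyl group. N4 has three: S1, the former H3 and the carbonyl carbon.

All barriers rest on electronic energies from B3LYP-D3(BJ)/def2-SVP; a solvent model enters by single points alone, on the geometries optimised in the gas phase; every barrier is taken from the reactant at its lowest located minimum. This step's barrier is 24.5 kcal/mol in the gas phase and 25.9 kcal/mol in a conductor-like polarizable continuum model of toluene, a shift of +1.4 kcal/mol with the change of medium. With 75 steps of this class counted, the barrier shifts by a median of +1.7 kcal/mol, in eight of ten steps by +0.7 kcal/mol to +2.5 kcal/mol; this step, itself counted, lies within that span. Turning to a further step of this class, to get the barrier in the conductor-like model of toluene, add 1.7 kcal/mol to the one in the gas phase, the margin being 1.0 kcal/mol, the span's greatest distance from the median; the margin tells how well the one medium's barrier can stand in for the other's, nothing on the continuum model's accuracy; the margin of this class is larger than half of its median shift (1.0 kcal/mol against 1.7 kcal/mol): in eight of ten counted steps the barrier shifts the same way, by +0.7 kcal/mol at one end and +2.5 kcal/mol at the other. Carried out on this step, the rule gives 24.5 kcal/mol plus 1.7 kcal/mol, that is 26.2 kcal/mol; computed in the conductor-like model of toluene, the barrier is 25.9 kcal/mol; the two lie 0.3 kcal/mol apart, inside the margin; had nothing been added, 1.4 kcal/mol would lie between the two. On the same geometries the more reliable ωB97M-V/def2-TZVP gives this step a gas-phase barrier of 35.4 kcal/mol.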